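`[Rh+2:4]<-1<-2<-3<-4(<-[n:5]5cc6c(cn[nH]6)cc5-c5[cH:3]c(c(nc5)Cl)NS(=O)(=O)c5ccccc5)(<-[c]5(C)[c]1(C)[c-]4([c]2([c]53C)C)C)[O:1]C(=[O:2])C`

The organic partner is a pyrazole fused to a pyridine, and it sits on rhodium through the pyridine nitrogen N5. I write the step out: `[Rh+2:4]<-1<-2<-3<-4(<-[n:5]5cc6c(cn[nH]6)cc5-c5[cH:3]c(c(nc5)Cl)NS(=O)(=O)c5ccccc5)(<-[c]5(C)[c]1(C)[c-]4([c]2([c]53C)C)C)[O:1]C(=[O:2])C>>[Rh+2:4]<-1<-2<-3<-45(<-[O:1]=C([OH:2])C)(<-[n:5]6c(-c7[c:3]5c(NS(c5ccccc5)(=O)=O)c(Cl)nc7)cc5c(c6)[nH]nc5)<-[c]5([c]1(C)[c]4([c-]2([c]35C)C)C)C`

OrbMol v2 (a neural network potential) yielded the energies and structures. I read the drawing first. An arrow shows a ligand atom that lends electrons to the metal, and arrows from neighbouring carbons stand together for one side-on hold. The ligands on Rh4 at the start include pentamethylcyclopentadienyl and acetate. The acetate touches Rh4 through O1, and O2 is its carbonyl oxygen.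

On the carbon beside N5 hangs a second pyridine ring. That ring carries a chlorine and a benzenesulfonamide group, the latter attached through its own nitrogen. C3 lies between the carbon joining the two ring systems and the carbon bearing the sulfonamide nitrogen. C3 carries H3, and I look there. By the drawing, Rh4-C3 and H3-O2 form, and C3-H3 breaks. The step is a carbon-hydrogen cleavage at rhodium in which a bound carboxylate takes the hydrogen. I trace the product: a new five-membered ring runs from Rh4 through N5 and around to C3. Acetic acid stays on the metal through O1, now its carbonyl oxygen.

The drawing leaves me questions. How far does C3 travel to reach Rh4? How far along is H3 at the saddle? Does the oxygen O1 keep its hold on Rh4? What line does the hydrogen follow, and what does the climb cost?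

I take the metal and carbon first. Rh4-C3 passes from 2.77 Å through 2.28 Å in the transition structure to 2.06 Å. Then the hydrogen. C3-H3 is 1.09 Å in the reactant form and 1.35 Å at the transition state. At the transition state H3-O2 is 1.30 Å, in the product form 0.98 Å. Then the hold of O1. In the reactant form Rh4-O1 is 2.05 Å, at the transition state 2.10 Å, in the product form 2.17 Å. Now the angles. The angle C3-H3-O2 is 164° at the transition state. The angle O1-Rh4-C3 measures 100° at the transition state. At the transition state the angle N5-Rh4-C3 is 77°, in the product form 79°.

Before the energies, I note what the model contains. The whole is a cation with one charge, computed without a counterion. OrbMol v2 was fitted to ωB97M-V/def2-TZVPD, and a small network trained at that level on similar steps corrected the electronic energies. The start is the form with one carboxylate arm free, and the cost of reaching it from the chelate is not counted. Barriers start from the starting form, in gas-phase electronic energy. I read a climb of 10.6 kcal/mol to the saddle point. The barrier comes from one starting conformer. The second minimum sits 8.6 kcal/mol below the first. I count 19.2 kcal/mol for the reverse step. The electronic energies contain no zero-point energy, and a hydrogen moves in this step.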